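Which groups sit on or next to the reacting atoms? You can read them off the reaction as drawn: `CCOC(=O)/[CH:8]=[CH:6]\[CH2:2][N:4]=[N+:7]=[N-:3]>>CCOC(=O)[C@@H:8]([CH:6]=[CH2:2])[N:3]=[N+:7]=[N-:4]`. As drawn, from left to right, this step is a [3,3]-sigmatropic shift of an allylic azide (Winstein rearrangement).

Take the reactant along its chain. At one end you have C8, which bears one hydrogen and carries the ethyl ester group through the carbonyl carbon. C8 is double-bonded to C6, which also bears one hydrogen, and the double bond is drawn cis, with the ester group and C2 on the same side. C2 is a methylene carbon, and it holds the azide group through N4. And the three nitrogens? They run N4, N7, N3 as drawn: N7 stands in the middle with a formal positive charge, N3 is the free end with a formal negative charge, and a double bond is drawn on each side of N7.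

What has to change between the two sides? N3 bears no carbon in the reactant, and in the product it is bonded to C8, so the N3-C8 bond forms. At the other end of the azide, the N4-C2 bond breaks. In the carbon chain, C2-C6 rises to a double bond and C6-C8 drops to a single bond.

What is new in the product, then? C8 now bears the ester group, one hydrogen and the azide through N3, and it is drawn as a stereocentre of defined configuration. C6 and C2 make up a terminal vinyl group, and N4 is now the free end of the azide, with the formal negative charge.

Both barriers are electronic energies in the gas phase, counted from the reactant at its lowest located minimum, on geometries from B3LYP-D3(BJ)/def2-SVP. The barrier of this step: 26.7 kcal/mol at B3LYP-D3(BJ)/def2-SVP; 24.6 kcal/mol at B3LYP-D3(BJ)/def2-TZVP; the move, -2.1 kcal/mol. The 54 steps of its class computed alike show -2.3 kcal/mol in the median for that change, eight of ten between -2.6 kcal/mol and -1.6 kcal/mol: this step lies inside that span. Add the class's median to a barrier at B3LYP-D3(BJ)/def2-SVP: in eight of ten or more of these steps the sum lay within 0.7 kcal/mol of the barrier at B3LYP-D3(BJ)/def2-TZVP; on a next step of the class allow for as much. For this step too the sum came within the allowance: 24.4 kcal/mol, 0.2 kcal/mol from its barrier at B3LYP-D3(BJ)/def2-TZVP; taken as it is, the barrier at B3LYP-D3(BJ)/def2-SVP misses that at B3LYP-D3(BJ)/def2-TZVP by 2.1 kcal/mol; this step is itself among the 54 steps counted.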